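`[Pd+:4]<-1<-2(<-[P:5](CC[P:3]2(c2ccccc2)c2ccccc2)(c2ccccc2)c2ccccc2)(<-[CH2:2]=[CH2:6]1)[c:1]1c(=O)[nH]c(=O)n([C@@H]2C[C@H](CO)[C@@H](C2)O)c1`

Start with what stays in place on both sides of the step: the uracil ring, the cyclopentane on its ring nitrogen with a hydroxyl and a hydroxymethyl group, and the phenyl groups on P3 and P5. Here is the step, a palladium cation with ethene and a uracil carbon on the metal: `[Pd+:4]<-1<-2(<-[P:5](CC[P:3]2(c2ccccc2)c2ccccc2)(c2ccccc2)c2ccccc2)(<-[CH2:2]=[CH2:6]1)[c:1]1c(=O)[nH]c(=O)n([C@@H]2C[C@H](CO)[C@@H](C2)O)c1>>[Pd+:4]<-1<-2(<-[P:3](c3ccccc3)(CC[P:5]1(c1ccccc1)c1ccccc1)c1ccccc1)[CH2:2][CH2:6][c:1]12cn([C@@H]2C[C@H](CO)[C@@H](C2)O)c([nH]c1=O)=O`. The source of both energies and geometries is the neural network potential OrbMol v2. What changes? As drawn, C1-C6 forms, Pd4-C6 breaks, C2-C6 drops from a double to a single bond, Pd4-C2 goes from a dative to a single bond and Pd4-C1 loosens. The step is the shift of an aryl carbon from cationic palladium to a bound alkene. What sits on the metal? At the start Pd4 carries bis(diphenylphosphino)ethane, and beside it you find C1 of the uracil ring and the ethene carbons C2 and C6. In the final drawing, read the chain with care: Pd4 is bonded to C2, C2 to C6, and C6 to C1. The whole bears a single positive charge, and the counterion was left out.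

The forecaster saw the structures, the type of step, the method and a remark on the start, and no number. The forecaster pictured a simple slide of C1 onto C6, with C2 moving toward the metal, all under a rigid chelate with two fairly bulky phosphorus donors. Aryl groups migrate easily, it reasoned, because their pi system can keep touching the metal while the new bond forms. The forecaster judged that C1 occupied the electron-rich position of the uracil ring, flanked by a carbonyl, which made it a decent migrating group, and that the positive charge made the alkene electrophilic, which helped as well. Unsubstituted ethene added no steric burden, and the remote cyclopentane ring was taken to do little. It reasoned that weak links to the metal were being traded for a strong carbon-carbon sigma bond and a metal-alkyl bond, which pointed to a clearly downhill step. The vacant site, it thought, would go to the pi contact of the ring or, after relaxation, to the neighbouring carbonyl oxygen. The forecaster judged the saddle point early to middling, with the metal-aryl link only slightly stretched.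

What did the calculation find? At the start the alkene already lies in the plane of the other ligands, and the cost of turning it from an upright form is not counted. Where do the ligands sit? On Pd4, C1 lies opposite P5 at the start and C2 opposite P3 at the end, and no rearranged form was calculated. At the end C1 still fills a site on Pd4, and the drawing gives this looser hold as an arrow. Now follow the new bond. C1-C6 moves from 2.74 Å through 2.02 Å at the top of the barrier to 1.52 Å. How did the forecaster do here? For C1-C6 at the saddle the guess, 2.02 Å, equals what was computed. Does the aryl carbon let go of the metal at once? Pd4-C1 runs from 2.06 Å in the starting form to 2.12 Å at the top of the barrier. The guess of 2.12 Å for Pd4-C1 at the transition state met the computed value. What about the ethene carbons? Pd4-C6 is 2.40 Å at the top of the barrier, against 2.32 Å in the starting form and 2.64 Å in the final form, and Pd4-C2 goes from 2.12 Å at the top of the barrier to 2.05 Å in the final form. C2-C6 is 1.36 Å in the starting form, 1.42 Å at the top of the barrier and 1.52 Å in the final form. And the phosphorus atoms? Pd4-P3 goes from 2.26 Å through 2.30 Å at the top of the barrier to 2.37 Å. Pd4-P5 is 2.33 Å in the starting form, 2.27 Å at the top of the barrier and 2.23 Å in the final form. What, finally, does the step cost you? OrbMol v2 was fitted to ωB97M-V/def2-TZVPD; a small network trained at this level on like steps corrected its electronic energies. The electronic energies hold no zero-point energy. Values are gas-phase electronic energy, counted from the starting minimum. The computation finds a saddle point 10.9 kcal/mol above the start. The barrier belongs to one starting conformer. The forecast of 13.0 kcal/mol for the barrier proved 2.1 kcal/mol too high. And the overall energy? The end lies 11.0 kcal/mol below the start, and the final form faces 21.9 kcal/mol for the reverse step. The guess of -17.0 kcal/mol for the end minus the start was 6.0 kcal/mol too low.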